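`C[CH:2]([CH3:8])[S@@:5](C)=[N:9]C(=O)c1ccc(F)cc1`

Which bonds change in the step below, and what margin does its barrier leave for a further step of its class? On sulfur S5 of the reactant stand three groups: a methyl group, the isopropyl group attached through C2, and the nitrogen N9. C2 carries one hydrogen, an unlabelled methyl group and the methyl carbon C8, and H8 is one of the three hydrogens on C8. N9 bears no hydrogen in the reactant; its other neighbour is the carbonyl carbon of a para-fluorobenzoyl group. The reaction as drawn is `C[CH:2]([CH3:8])[S@@:5](C)=[N:9]C(=O)c1ccc(F)cc1>>C[CH:2]=[CH2:8].C[S:5][NH:9]C(=O)c1ccc(F)cc1`.

As drawn, from left to right, this step is a syn elimination of a sulfilimine over five centres, the nitrogen taking the beta hydrogen, giving an alkene and a sulfenamide.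

The five centres are C8, H8, N9, S5 and C2, with C2 alpha to sulfur and C8 beta to it. One bond forms and two break: H8-N9 forms, H8-C8 breaks and C2-S5 breaks. C8-C2, drawn single in the reactant, rises to a double bond. The bond between sulfur and nitrogen is drawn double in the reactant and single in the sulfenamide. In the alkene `C[CH:2]=[CH2:8]`, C2 bears its methyl group and one hydrogen, and C8 bears two hydrogens. In the sulfenamide `C[S:5][NH:9]C(=O)c1ccc(F)cc1`, N9 bears the former H8, S5 and the acyl group, and S5 bears N9 and its methyl group.

The two barriers told here count from the reactant at its lowest located minimum; in this class one molecule passes through the saddle point; all at B3LYP-D3(BJ)/def2-SVP, geometries and harmonic frequencies too, as an ideal gas at 298.15 K and 1 atm. Three terms lead from the electronic barrier to the free energy of activation: zero-point energy, thermal enthalpy, and minus the temperature times the entropy, each as a change. This step's barrier goes from 23.9 kcal/mol in electronic energy to 20.1 kcal/mol in free energy: by -3.8 kcal/mol. With 95 of the class's steps counted the median correction is -3.6 kcal/mol; four in five range from -4.2 kcal/mol to -3.1 kcal/mol; the step told here lies inside that range. The rule to carry over: electronic barrier less 3.6 kcal/mol gives the barrier in free energy, within 0.6 kcal/mol for at least four in five counted steps. Checked on this step itself: 20.3 kcal/mol from the rule, 20.1 kcal/mol from the calculation, a distance of 0.2 kcal/mol, inside the margin. On the same geometries the more reliable ωB97M-V/def2-TZVP gives this step an electronic barrier of 34.5 kcal/mol.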